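`O=[C:4]1[CH:1]=[C:7](C2OCCO2)[C@@H:8]1F`

Start with the drawing. I see a four-membered ring made of C4, C1, C7 and C8. C4 is a carbonyl carbon: it carries the oxygen and sits between C1 and C8. C1 carries one hydrogen and is double-bonded to C7. C7 bears a five-membered ring with two oxygens, joined through the carbon that stands between those oxygens. C8 is the saturated ring atom: it bears one hydrogen and the fluorine, and it is a stereocentre. The fluorine therefore sits on the atom bonded to the carbonyl carbon, and the oxygen-containing ring sits on the alkene carbon bonded to C8.

Here is the step: `O=[C:4]1[CH:1]=[C:7](C2OCCO2)[C@@H:8]1F>>O=[C:4]=[CH:1]/[C:7](C1OCCO1)=[CH:8]/F`.

The step drawn here, read from left to right, is an electrocyclic ring opening of a cyclobutenone to a vinylketene.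

Now I compare the two sides atom by atom. C4-C8 breaks. The four-membered ring is gone on the right, and an open chain runs through C4, C1, C7 and C8. C4-C1 rises to a double bond. C7-C8 rises to a double bond. C1-C7 drops to a single bond. On the right, C4 stands between the oxygen and C1, with a double bond to each. C8 keeps its hydrogen and its fluorine. C7 keeps the five-membered ring.

I fix my terms now. The level is B3LYP-D3(BJ)/def2-SVP in the gas phase, the energies are given in electronic energy and a barrier is counted from the minimum at the reactant end of the path, unless something else is named. By bond order is meant the Wiberg bond order in the IAO basis, by charge the IAO charge.

On to the path. I look at C4 and C8. What separates them at my opening point, and what is the energy there?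

1% of the way along the stretch of the path in which the bonds change, the electronic energy at B3LYP-D3(BJ)/def2-SVP in the gas phase lies 7.7 kcal/mol above the minimum at the reactant end of the path; C4-C8 measures 1.64 Å (bond order 0.84).

I commit to that as my starting picture and turn to the saddle point. Where does the transition state lie?

The transition state lies at 58% of the stretch of the path in which the bonds change.

At what point of the stretch does C4-C8 pass the middle of its change?

C4-C8 is half changed at 55% of that stretch.

And how does the transition state rank by that bond change?

Judged by how far the bond change has come at the transition state, 55% (under 40% early, over 60% late), the transition state is central; the per cent of the stretch says where it lies on the way, which is another measure.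

Along the path the bonds change in one stage.

How high is the saddle point?

The calculation gives a barrier that comes to 22.3 kcal/mol in electronic energy above the minimum at the reactant end of the path at B3LYP-D3(BJ)/def2-SVP in the gas phase. Beside it I set a barrier that comes to 25.8 kcal/mol in electronic energy above the minimum at the reactant end of the path at ωB97M-V/def2-TZVP//B3LYP-D3(BJ)/def2-SVP in the gas phase.

I return to C4 and C8. What separates them beyond the saddle point?

76% of the way along the stretch of the path in which the bonds change, the electronic energy at B3LYP-D3(BJ)/def2-SVP in the gas phase lies 17.1 kcal/mol above the minimum at the reactant end of the path; C4-C8 measures 2.27 Å (bond order 0.19).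

At 76% of that stretch the path is not yet at its end: the energy there lies 22.2 kcal/mol above the minimum at the product end of the path.

For the whole step I have a reaction energy that comes to -5.1 kcal/mol in electronic energy between the minima at the two ends of the path at B3LYP-D3(BJ)/def2-SVP in the gas phase.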